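At the reactant end of the path stand two separate molecules, `[N-]=[N+]=Nc1ccc(F)cc1` and `C=C(C)C(C)=O`. Drawn with labels on the reacting atoms, the step runs `Fc1ccc([N:4]=[N+:1]=[N-:6])cc1.CC(=O)[C:3](C)=[CH2:5]>>CC(=O)[C@@:3]1(C)[N:6]=[N:1][N:4](c2ccc(F)cc2)[CH2:5]1`. As drawn, from left to right, this step is a 1,3-dipolar cycloaddition of an azide to an alkene.

Read the labels along the azide. N4 carries the benzene ring, which has a fluorine atom opposite to N4; N1 is the central nitrogen, with the formal positive charge; N6 is the terminal nitrogen, with the formal negative charge. In the other molecule C5 is the methylene end of the double bond, and C3 is its inner carbon, which carries a methyl group and an acetyl group. Two bonds form, N4-C5 and N6-C3. The atoms C3, C5, N4, N1 and N6 then make up a ring of five in the drawn product, with C3 still bearing its methyl and acetyl groups. N4-N1 drops to a single bond, and C5-C3 drops to a single bond. The benzene ring stays on N4 and the fluorine stays on that ring.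

Following these atoms along the path takes two conventions. The bond orders are of Wiberg's kind, in the IAO basis and the charges are IAO charges. The setting, unless another is named: electronic energy, B3LYP-D3(BJ)/def2-SVP, the gas phase, with a barrier measured from the complex of the two partners.

Where do N4 and C5, and N6 and C3, stand on the way up, and at what energy? At 25% of the stretch of the path in which the bonds change, the electronic energy at B3LYP-D3(BJ)/def2-SVP in the gas phase is 16.0 kcal/mol above the complex of the two partners, with N4-C5 at 2.26 Å (bond order 0.18), N6-C3 at 2.45 Å (0.13).

Where does the transition state lie? The transition state is reached at 43% of the stretch of the path in which the bonds change. The reacting atoms there form a ring of five atoms, in the s-cis arrangement: the oxygen of the non-reacting carbonyl group on C3 stands on the same side of its bond to C3 as the double bond C5-C3.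

How high is that point? The climb comes out as a barrier that comes to 18.7 kcal/mol in electronic energy above the complex of the two partners at B3LYP-D3(BJ)/def2-SVP in the gas phase. Beside it stands a barrier that comes to 22.3 kcal/mol in electronic energy above the complex of the two partners at ωB97M-V/def2-TZVP//B3LYP-D3(BJ)/def2-SVP in the gas phase.

How far have the two forming bonds come at that point? At the transition state the two forming bonds stand, on average, at 34% of their change in bond order; under 40% counts as early and over 60% as late, so it is early; the per cent of the stretch measures something else, the place on the way. The path runs in one stage.

Where do N4-C5 and N6-C3 stand beyond the transition state? At 74% of the stretch of the path in which the bonds change, the electronic energy at B3LYP-D3(BJ)/def2-SVP in the gas phase is 5.8 kcal/mol above the complex of the two partners, with N4-C5 at 1.71 Å (bond order 0.78), N6-C3 at 1.92 Å (0.66). From the point at 74% of that stretch the energy has 26.3 kcal/mol yet to fall to the minimum at the product end of the path. Over the path as a whole the calculation finds a reaction energy that comes to -20.5 kcal/mol in electronic energy between the minima at the two ends of the path at B3LYP-D3(BJ)/def2-SVP in the gas phase.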